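I start with what the drawing gives me. The first molecule is `CC(=O)[N-:6][N+:7](C)=[CH2:9]`. N6 carries an acetyl group and a formal negative charge. N7 carries a methyl group and a formal positive charge. C9 is a bare methylene, double-bonded to N7. C9 and N6 are the two ends, with N7 between them.

The partner is `FC[C:5]#[CH:1]`. C1 is the terminal alkyne carbon and bears only a hydrogen. C5 bears the fluoromethyl group. So the alkyne has one bare carbon and one substituted carbon.

Now the fork. Each alkyne carbon can go to either end. One way is the substituted carbon at carbon path: `CC(=O)[N-:6][N+:7](C)=[CH2:9].FC[C:5]#[CH:1]>>CC(=O)[N:6]1[N:7](C)[CH2:9][C:5](CF)=[CH:1]1`. There C9-C5 forms and N6-C1 forms. The other way is the substituted carbon at nitrogen path, with the product `CC(=O)[N:6]1[C:5](CF)=[CH:1][CH2:9][N:7]1C`. There C9-C1 forms and N6-C5 forms. I check the rings. On the substituted carbon at carbon path, C5 ends up bonded to C9. On the substituted carbon at nitrogen path, C5 ends up bonded to N6. Each product is a five-membered ring with its two nitrogens side by side. On both paths C9-N7 is drawn double on the left and single on the right. C5-C1 is drawn triple on the left and double on the right.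

Which path should have the lower barrier? The forecaster reasoned that C9 would be the electrophilic end and that N6 would be the nucleophilic end. It reasoned that the alkyl-type substituent on C5 would push electron density toward C1, so that C1 should carry the larger share of the filled pi orbital. It thought that the inductive pull of the fluoromethyl group should make C5 better at accepting electrons, and that N6 would be drawn toward C5. The forecaster argued that both effects would pair C9 with C1 and N6 with C5. It judged that the acetyl group on N6 would cost something beside the fluoromethyl-bearing carbon. The forecaster expected that the electronic match would outweigh that cost and that the substituted carbon at nitrogen path would have the lower barrier.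

The setting, unless another is named: electronic energy, ωB97M-V/def2-TZVP//B3LYP-D3(BJ)/def2-SVP, the gas phase, with a barrier measured from the separated molecules. The blind forecast that the substituted carbon at nitrogen path would have the lower barrier does not hold: the barrier in electronic energy above the separated molecules at ωB97M-V/def2-TZVP//B3LYP-D3(BJ)/def2-SVP in the gas phase on the substituted carbon at carbon path, 9.0 kcal/mol, and that on the substituted carbon at nitrogen path, 8.8 kcal/mol, are about the same.

Next, the distance between the two barriers. The barrier in electronic energy above the separated molecules at ωB97M-V/def2-TZVP//B3LYP-D3(BJ)/def2-SVP in the gas phase of the substituted carbon at nitrogen path and that of the substituted carbon at carbon path lie 0.2 kcal/mol apart, which counts as about the same. The substituted carbon at nitrogen path and the substituted carbon at carbon path lie too close to name a winner.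

Now I go inside the transition states. Terms come next: bond orders are Wiberg bond orders in the IAO basis and charges are IAO charges, at B3LYP-D3(BJ)/def2-SVP. Where on the path do these saddle points stand? The transition state is early in both paths. I can put a share on that. The mean share of their change in bond order that the two forming bonds have made at the transition state of the substituted carbon at carbon path, 26%, and that at the transition state of the substituted carbon at nitrogen path, 26%, are about the same.

Do the two forming bonds keep pace with each other? Synchronicity is the measure I want. The synchronicity at the transition state of the substituted carbon at carbon path, 0.85, is larger than that at the transition state of the substituted carbon at nitrogen path, 0.65. I stay with the substituted carbon at nitrogen path and name its two bonds. At the transition state of the substituted carbon at nitrogen path, C9-C1 is further along than N6-C5.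

Then the charges, atom by atom. N6 is where the acetyl group sits, so I take it up now. The charge on N6 at the transition state of the substituted carbon at nitrogen path, -0.35 e, is more negative than that at the transition state of the substituted carbon at carbon path, -0.32 e. The methylene end has -0.18 e on C9 at the transition state of the substituted carbon at carbon path, and the other path has -0.16 e on C9 at the transition state of the substituted carbon at nitrogen path. The alkyne carbons come next. One path shows -0.18 e on C1 at the transition state of the substituted carbon at carbon path and -0.09 e on C5. The other shows -0.23 e on C1 at the transition state of the substituted carbon at nitrogen path and -0.03 e on C5.

Now the far side of each path, the two rings. The reaction energy in electronic energy between the separate, relaxed molecules of the two sides at ωB97M-V/def2-TZVP//B3LYP-D3(BJ)/def2-SVP in the gas phase on the substituted carbon at carbon path, -65.8 kcal/mol, and that on the substituted carbon at nitrogen path, -66.4 kcal/mol, are about the same.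

One more pair of barriers remains. The calculation also reports a barrier of 5.2 kcal/mol in electronic energy above the separated molecules at B3LYP-D3(BJ)/def2-SVP in the gas phase on the substituted carbon at carbon path. Beside it stands a barrier of 4.2 kcal/mol in electronic energy above the separated molecules at B3LYP-D3(BJ)/def2-SVP in the gas phase on the substituted carbon at nitrogen path.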